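`C[N:7]=[N+:2]=[N-:8].COC[C:3]#[N:1]`

Exam question: what does exchanging the 3,5-difluorophenyl group on C3 for a methoxymethyl group do to the barrier and to the transition state of the cycloaddition of methyl azide to the nitrile?

The bonds to be made are N7-C3 and N8-N1, in `C[N:7]=[N+:2]=[N-:8].COC[C:3]#[N:1]>>COC[c:3]1[n:7](C)[n:2][n:8][n:1]1`, and no bond has to be broken outright. N7 is the methyl-bearing end of the azide `C[N:7]=[N+:2]=[N-:8]`, N8 is its terminal nitrogen, and C3 and N1 are the two atoms of the nitrile triple bond. The product ring has five atoms: C3, N7, N2, N8 and N1, with the methyl group on N7.

The group that varies sits directly on C3, an atom of the new N7-C3 bond: methoxymethyl in `COC[C:3]#[N:1]` and 3,5-difluorophenyl in `[N:1]#[C:3]c1cc(F)cc(F)c1`. The azide partner is the same in both members. N1, one end of N8-N1, is the neighbour of C3.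

How high is the barrier in each member? At each transition state, how long are the two new bonds, and what charge sits on C3? Where does each member end?

Unless something else is named, an energy here is an electronic energy at ωB97M-V/def2-TZVP on geometries from B3LYP-D3(BJ)/def2-SVP in the gas phase and a barrier is counted from the separated molecules. For the change of group, from the 3,5-difluorophenyl member to the methoxymethyl member the barrier in electronic energy above the separated molecules at ωB97M-V/def2-TZVP//B3LYP-D3(BJ)/def2-SVP in the gas phase goes down by 1.6 kcal/mol, from 24.2 kcal/mol to 22.6 kcal/mol.

Now each transition state in turn. For these structures, by bond order is meant the Wiberg bond order in the IAO basis, by charge the IAO charge, at B3LYP-D3(BJ)/def2-SVP. The group stands on C3. The bond to look at next is N7-C3, with N8-N1 beside it. The optimised saddle points show 1.93 Å for N7-C3 and 2.10 Å for N8-N1 at the transition state of the 3,5-difluorophenyl member, against 1.92 Å for N7-C3 and 2.14 Å for N8-N1 at the transition state of the methoxymethyl member. The two members are about the same in the N7-C3 distance, the charge on N7, the charge on N8 and the charge on N1, all at the transition state. Then comes N8-N1 on its own, the bond that joins the azide end to the nitrile nitrogen: N8-N1 at the transition state of the 3,5-difluorophenyl member, 2.10 Å, is shorter than that bond at the transition state of the methoxymethyl member, 2.14 Å. Back at the carbon that holds the group, the calculation has a charge of 0.13 e on C3 at the transition state of the 3,5-difluorophenyl member, beside a charge of 0.11 e on C3 at the transition state of the methoxymethyl member. As for the place of these structures on the path, the transition state is early in both members.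

Where does the step end? The reaction energy in electronic energy between the separate, relaxed molecules of the two sides at ωB97M-V/def2-TZVP//B3LYP-D3(BJ)/def2-SVP in the gas phase for the methoxymethyl member, -36.6 kcal/mol, is lower than that for the 3,5-difluorophenyl member, -34.8 kcal/mol. Finally, the method that gave the geometries has its own barriers: the barrier in electronic energy above the separated molecules at B3LYP-D3(BJ)/def2-SVP in the gas phase for the 3,5-difluorophenyl member, 19.6 kcal/mol, is higher than that for the methoxymethyl member, 16.4 kcal/mol.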